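Which bonds are made and broken when `CCO[C:1]1=[CH:6][S:2][C@@H:8]1C>>CCO/[C:1]([CH:6]=[S:2])=[CH:8]\C` runs from left to right, and how high is its barrier?

As drawn, from left to right, this step is a four-electron ring opening of a 2H-thiete.

Let's take the bonds by their labels. S2-C8 is the one bond that breaks, and no bond forms between atoms that were apart. The reactant `CCO[C:1]1=[CH:6][S:2][C@@H:8]1C` is a ring of four atoms: C1, C6, S2 and C8. C1 carries the ethoxy group and a double bond to C6. C6 bears one hydrogen and a single bond to S2. C8 is a stereocentre with a methyl group and one hydrogen, joined to S2 and C1. As S2-C8 breaks, the ring opens: S2-C6 rises to a double bond, C1-C8 rises to a double bond, and C6-C1 drops to a single bond. In the open-chain product `C/[CH:8]=[C:1](/[CH:6]=[S:2])OCC`, S2 is a terminal atom bound only to C6, and C8 is an alkene carbon.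

Electronic energies in the gas phase, barriers from the reactant at its lowest located minimum; both levels on geometries from B3LYP-D3(BJ)/def2-SVP. This step's barrier is 25.1 kcal/mol at B3LYP/def2-SVP and 24.2 kcal/mol at B3LYP-D3(BJ)/def2-SVP: it moves by -0.9 kcal/mol. Computed alike, 106 steps of its class show a median move of +0.2 kcal/mol; eight of ten are found in the span from -0.5 kcal/mol to +0.7 kcal/mol: this step lies under the lower end of that span. In the median the class hardly moves, by +0.2 kcal/mol: what matters is the allowance; the barrier at B3LYP-D3(BJ)/def2-SVP of a next step computed alike is estimated by its barrier at B3LYP/def2-SVP with the class's median added, give or take 0.7 kcal/mol: in eight of ten cases or more a counted step stayed within the allowance. Before anything is added, this step's two barriers stand 0.9 kcal/mol apart; the sum comes to 25.3 kcal/mol with the median, 1.1 kcal/mol away: outside the allowance; on this step the median added makes the miss larger, not smaller. This step is itself among the 106 steps counted.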